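Start with what is drawn and trust nothing beyond it for the moment. The nitrone `CC[N+:9](=[CH2:6])[O-:1]` has a methylene end at C6, an ethyl group on N9, and a formally negative oxygen, O1, on that same nitrogen. The alkyne `C[C:3]#[C:2]c1ccco1` has a methyl group on C3, and C2 bears a furan ring, joined at the ring carbon next to the ring oxygen. The nitrone offers two ends, C6 and O1, and the alkyne offers two, C3 and C2, so two pairings are possible.

Path 1 is `CC[N+:9](=[CH2:6])[O-:1].C[C:3]#[C:2]c1ccco1>>CC[N:9]1[CH2:6][C:3](C)=[C:2](c2ccco2)[O:1]1`: C6-C3 forms and O1-C2 forms, giving `CCN1CC(C)=C(c2ccco2)O1`. Path 2 is `CC[N+:9](=[CH2:6])[O-:1].C[C:3]#[C:2]c1ccco1>>CC[N:9]1[CH2:6][C:2](c2ccco2)=[C:3](C)[O:1]1`: C6-C2 forms and O1-C3 forms, giving `CC[N:9]1[CH2:6][C:2](c2ccco2)=[C:3](C)[O:1]1`. In both products C6-N9 drops to a single bond, and the carbons of the triple bond end up joined by a double bond. On each path the reacting atoms form a ring of five atoms at the transition state.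

The drawing alone leaves the barriers open. What might be reasoned from it? The forecaster reasoned that the furan ring would polarize the triple bond. It reasoned that C3 would carry the larger share of the occupied frontier orbital, and that C2 could pass positive character into the ring. The forecaster thought that C6 would be the end that bonds first, and that O1 would close the ring subsequently. Matching C6 with C3 should then leave C2 to pick up the oxygen, and any cationic character at C2 should find support in the furan ring. The forecaster judged that path 2 would put C6 on the less reactive end, and that O1 would meet C3 with no help from the ring. The forecaster expected that path 1 would have the lower barrier, and that a definite gap would separate the two.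

The setting, unless another is named: electronic energy, ωB97M-V/def2-TZVP//B3LYP-D3(BJ)/def2-SVP, the gas phase, with a barrier measured from the separated molecules. The blind forecast that path 1 would have the lower barrier does not hold: the barrier in electronic energy above the separated molecules at ωB97M-V/def2-TZVP//B3LYP-D3(BJ)/def2-SVP in the gas phase on path 1, 15.8 kcal/mol, is higher than that on path 2, 11.1 kcal/mol. On the size of the gap, the blind forecast of 2.5 kcal/mol for the gap by which path 1 would lie below the other, both barriers taken in electronic energy above the separated molecules at ωB97M-V/def2-TZVP//B3LYP-D3(BJ)/def2-SVP in the gas phase, came out 7.2 kcal/mol too large.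

A barrier height is one number, and a sceptic wants to see what stands behind it. What do the two saddle points look like? The optimised structure on the first path has lengths of 2.09 Å for C6-C3 and 2.29 Å for O1-C2 at the transition state of path 1. The optimised structure on the second has lengths of 2.21 Å for C6-C2 and 2.10 Å for O1-C3 at the transition state of path 2.

Do those lengths say how far each bond has come? The terms need fixing before that can be answered: by bond order is meant the Wiberg bond order in the IAO basis, by charge the IAO charge, at B3LYP-D3(BJ)/def2-SVP. C6-C3 is further along than O1-C2 at the transition state of path 1. C6-C2 and O1-C3 are about equally far along at the transition state of path 2. And where do the saddle points stand on the way from the separated molecules to the ring? The transition state is early in both paths.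

With the geometries set out, the energy gap can be stated on its own. The barrier in electronic energy above the separated molecules at ωB97M-V/def2-TZVP//B3LYP-D3(BJ)/def2-SVP in the gas phase of path 2 lies 4.7 kcal/mol below that of path 1. Path 2 is favoured over path 1, of the paths computed.

What sets the two transition states apart in their charges? The nitrone atoms come first: the two paths are about the same in the charge on C6 and the charge on O1, all at the transition state. That leaves the carbons of the former triple bond. Path 1 shows a charge of -0.05 e on C3 at the transition state of path 1 and a charge of -0.04 e on C2. Path 2 shows a charge of -0.14 e on C2 at the transition state of path 2 and a charge of 0.04 e on C3.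

What of the two ring products themselves? The reaction energy in electronic energy between the separate, relaxed molecules of the two sides at ωB97M-V/def2-TZVP//B3LYP-D3(BJ)/def2-SVP in the gas phase on path 1, -49.6 kcal/mol, is higher than that on path 2, -52.7 kcal/mol.

One check remains: how do the barriers read at the level used for the geometries? The barrier in electronic energy above the separated molecules at B3LYP-D3(BJ)/def2-SVP in the gas phase on path 1, 9.6 kcal/mol, is higher than that on path 2, 6.3 kcal/mol.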